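I start with the bonds, and I want the drawing in front of me. `[Rh+2:5]<-1<-2<-3<-4(<-[n:6]5c(cc(c6ccccc56)OC5CCCC5)-c5[cH:3]c(O)c(cc5)O)(<-[c]5(C)[c]4([c]1([c]3([c-]52C)C)C)C)[O:1]C(=[O:4])C>>[Rh+2:5]<-1<-2<-3<-45(<-[c]6([c]4(C)[c]1([c-]3([c]62C)C)C)C)(<-[n:6]1c(cc(c2c1cccc2)OC1CCCC1)-c1ccc(O)c([c:3]51)O)<-[O:1]=C(C)[OH:4]` As drawn, Rh5-C3 and H3-O4 form, and C3-H3 breaks. The step is a carbon-hydrogen cleavage at rhodium in which a bound carboxylate takes the hydrogen. I note where my numbers come from before I read anything else. The energies and coordinates were computed with OrbMol v2, which is a neural network potential. Now I read the metal. The ligands on Rh5 at the start include pentamethylcyclopentadienyl and acetate. O1 is the acetate oxygen on Rh5, and O4 is the other acetate oxygen, the one that receives H3. N6 also sits on Rh5, inside a quinoline ring. That ring carries a cyclopentyloxy group on one side of N6's ring and a benzene ring on the carbon beside N6. The benzene ring holds two hydroxyl groups. C3 belongs to this benzene ring, between the carbon joined to the quinoline and a carbon bearing a hydroxyl group. The new bond closes a five-membered ring through Rh5, N6 and C3.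

Does C3 already sit by the metal at the start? At the start C3 touches Rh5, although the drawing gives no bond. How far along is the hydrogen at the transition state? C3-H3 runs from 1.10 Å before the step to 1.30 Å in the transition structure. H3-O4 is 1.34 Å in the transition state and 0.99 Å after the step. The angle C3-H3-O4 measures 168° in the transition state. And how far along is the carbon on its way to the metal? Rh5-C3 stands at 2.21 Å at the saddle point, against 2.53 Å before the step and 2.04 Å after the step. What happens to the acetate oxygen on Rh5? Rh5-O1 is 2.05 Å before the step, 2.11 Å at the transition state and 2.18 Å after the step. After the step I see a bound acetic acid, with the former H3 on O4. What angles does the metal hold? The angle N6-Rh5-C3 is 76° at the transition state and 78° after the step. At the transition state the angle O1-Rh5-C3 comes to 99°.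

What does the step cost? OrbMol v2 aims to copy ωB97M-V/def2-TZVPD, and a small network taught at this level on similar steps corrected the electronic energies. Zero-point energy is left out of the electronic energies, and a hydrogen moves in this step. Energies are gas-phase electronic energy, counted from the first minimum. I read a 5.1 kcal/mol barrier. The barrier belongs to one starting conformer. The barrier counts from the form with a free carboxylate arm, not from the chelate. The step ends 10.5 kcal/mol below its start. I also read a barrier that comes to 15.6 kcal/mol for the way back. The system is a singly charged cation, computed without a counterion. Only this step of the cycle was calculated.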